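`C[N-:1][N+:2]#[C:6]c1ccc(F)cc1.Cl[C:9]#[CH:4]`

The reacting atoms form a ring of five: N1, N2 and C6 from `C[N-][N+]#Cc1ccc(F)cc1`, and C4 and C9 from `C#CCl`. With labels the reaction is written `C[N-:1][N+:2]#[C:6]c1ccc(F)cc1.Cl[C:9]#[CH:4]>>C[n:1]1[n:2][c:6](-c2ccc(F)cc2)[cH:4][c:9]1Cl`. In the three-atom partner, N1 carries a methyl group and a formal negative charge, N2 carries a formal positive charge, and C6 is drawn with a triple bond to N2 and holds the fluorophenyl ring. In the two-atom partner, C9 bears the chlorine and C4 bears the only hydrogen; the two carbons are joined by a triple bond. The product `C[n:1]1[n:2][c:6](-c2ccc(F)cc2)[cH:4][c:9]1Cl` is a five-membered ring holding two adjacent nitrogens, with the methyl group on N1, chlorine on the neighbouring C9, hydrogen on C4 and the aryl group on C6.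

Reading the drawn structures side by side gives the list of changes. C6-C4 forms, and N1-C9 forms. These two new bonds close the ring at its two ends, one between two carbons and one between nitrogen and carbon. The multiple bonds inside each partner are drawn with a reduced order in the product, and both formal charges are gone.

Three questions are open. How long are the two new contacts at the start of the stretch in which the bonds change, and what has the energy reached there? How high is the barrier, and where on the path does the transition state lie? Do the two new bonds change together or one after the other?

Two conventions are needed. For the energies, energies are given in electronic energy at B3LYP-D3(BJ)/def2-SVP in the gas phase, unless something else is named, and a barrier is counted from the complex of the two partners. For the bonding, by bond order is meant the Wiberg bond order in the IAO basis.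

The place to look at the reactant end is the pair of gaps across which the ring must close, from C6 to C4 and from N1 to C9. In the calculation, 2% into the stretch of the path in which the bonds change, the electronic energy at B3LYP-D3(BJ)/def2-SVP in the gas phase stands at 5.7 kcal/mol above the complex of the two partners; C6-C4 is 2.61 Å long (bond order 0.08), N1-C9 is 2.62 Å long (0.07).

The next thing to ask about is the top of the profile. The path passes over a 7.4 kcal/mol barrier in electronic energy above the complex of the two partners at B3LYP-D3(BJ)/def2-SVP in the gas phase. A single-point energy on the same geometries yields a 9.7 kcal/mol barrier in electronic energy above the complex of the two partners at ωB97M-V/def2-TZVP//B3LYP-D3(BJ)/def2-SVP in the gas phase. As for its location, the transition state comes at 19% of the stretch of the path in which the bonds change. Judged by how far the bond changes have come, the transition state is early.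

Beyond the saddle point the same two contacts remain the thing to watch, now on the product side, where lengths and bond orders can be set against those of ordinary single bonds. On that side of the profile, 74% into the stretch of the path in which the bonds change, the electronic energy at B3LYP-D3(BJ)/def2-SVP in the gas phase stands at 50.2 kcal/mol below the complex of the two partners; C6-C4 is 1.77 Å long (bond order 0.96), N1-C9 is 1.72 Å long (0.89).

The remaining question concerns the sequence of the two ring-closing events, one at the carbon end of the three-atom partner and one at its nitrogen end. The computed bond orders settle it: along the path C6-C4 and N1-C9 change together.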